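`CO[C:6]1=[CH:2][C:9](=O)[C@H:5]1C>>CO/[C:6]([CH:2]=[C:9]=O)=[CH:5]\C`

`C[C@@H:5]1[C:9](=O)[CH:2]=[C:6]1c1ccccc1Cl>>C/[CH:5]=[C:6](\c1ccccc1Cl)[CH:2]=[C:9]=O`

As drawn, from left to right, either reaction is an electrocyclic ring opening of a cyclobutenone to a vinylketene.

One swap separates the two structures: the methoxy member has a methoxy group on C6, and the 2-chlorophenyl member has a 2-chlorophenyl group there, a benzene ring joined to C6 through one ring carbon, with chlorine on the neighbouring ring carbon. Everything else is shared. Each reactant is a four-membered ring of C6, C2, C9 and C5. C6 and C2 are joined by the ring double bond, C2 carries one hydrogen, C9 is the carbonyl carbon, and C5 carries one hydrogen and a methyl group and is a stereocentre as drawn. In both members one bond breaks, C9-C5, and that opens the ring; no bond forms between atoms that were apart. In the drawing, C9-C2 rises to a double bond, C6-C5 rises to a double bond, and C2-C6 drops to a single bond. The changed group stays on C6 throughout. C6 is no end of the breaking bond; it is bonded directly to C5, which is one end. Each product is an open chain: a ketene unit, C2 double-bonded to C9 and C9 to its oxygen, attached through C2 to C6, with C6 double-bonded to C5, the carbon that bears the methyl group.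

A gap is called only where it is larger than 1.0 kcal/mol; both members' barriers are counted from the reactant at its lowest located minimum; the barriers are given in electronic energy, in the gas phase; one set of geometries, from B3LYP-D3(BJ)/def2-SVP, serves both levels.

At M06-2X/def2-TZVP one finds a barrier of 26.7 kcal/mol for the methoxy member and of 27.9 kcal/mol for the 2-chlorophenyl member: the methoxy member has the lower barrier, by 1.2 kcal/mol.

For the methoxy member the barrier at ωB97M-V/def2-TZVP is 27.4 kcal/mol, for the 2-chlorophenyl member it is 28.4 kcal/mol; at 1.0 kcal/mol apart the two are too close to call.

Going from M06-2X/def2-TZVP to ωB97M-V/def2-TZVP, the barrier of the methoxy member moves by +0.7 kcal/mol, that of the 2-chlorophenyl member by +0.5 kcal/mol: the gap (the 2-chlorophenyl member's barrier less the methoxy member's) goes from +1.2 kcal/mol to +1.0 kcal/mol and so moves by 0.2 kcal/mol.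

Among 350 counted pairs that 307 reactions of the class form, the median size of a barrier's move is 0.8 kcal/mol, that of a gap's move 0.2 kcal/mol; 0.4 kcal/mol or less is the move of eight gaps in ten; counted over the 223 pairs whose gap is called at M06-2X/def2-TZVP: the same order at ωB97M-V/def2-TZVP in 205, the other order in none, too close to call in 18; the count takes in this pair too.

Should a further pair of this class come up, carry the gap over from M06-2X/def2-TZVP to ωB97M-V/def2-TZVP unchanged and allow 0.4 kcal/mol, which covers eight cases of ten; the barriers themselves move at least twice as far: 0.8 kcal/mol in the median against 0.2 kcal/mol; what is counted is what the change of level does to a pair's gap, not the error of either level.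

This pair's own move of the gap, 0.2 kcal/mol, lies within the 0.4 kcal/mol that covers eight cases of ten; the pair's order, called at M06-2X/def2-TZVP, comes too close to call at ωB97M-V/def2-TZVP.

How often such an estimate holds was counted on some computed cases of the class; for further cases it may hold less often.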